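Take the step `FC(F)[C:8](C(F)F)=[O+:2][O-:7].C1COC(C[OH:3])O1>>FC(F)[C:8](C(F)F)([O:2][OH:7])[O:3]CC1OCCO1` and read the bonds off it: C8-O3 forms, O7-H3 forms, O3-H3 breaks. In the same step C8-O2 drops to a single bond. The step drawn here, read from left to right, is an addition of the O-H bond of a single water or alcohol molecule across a carbonyl oxide, computed in the gas phase. Partner A is `[O-:7][O+:2]=[C:8](C(F)F)C(F)F`, which bears O2, O7 and C8, and partner B is `[OH:3]CC1OCCO1`, which bears O3 and H3.

What sits on the reacting atoms? C8 carries two difluoromethyl groups, and O2 stands between C8 and O7, with the formal positive charge on O2 and the formal negative charge on O7. In partner B, O3 holds H3 and is attached to a methylene group, and that group is attached to a ring of five atoms with two oxygens in it.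

One word on terms: by bond order is meant the Wiberg bond order in the IAO basis, by charge the IAO charge, at B3LYP-D3(BJ)/def2-SVP. Now you have questions to put. How long are the three bonds at the transition state? How far has each come? Does H3 leave O3 and reach O7 as one movement? Which partner gives electrons, and what does each partner pay to get into shape?

Start with the geometry. The calculation locates a saddle point with a single imaginary frequency of 288i cm-1. The optimised structure has 2.05 Å for C8-O3 and 1.50 Å for O7-H3 and 1.06 Å for O3-H3 at the transition state. For comparison, you began with O3-H3 measuring 0.98 Å at the reactant end of the path. What about the hydrogen in transit? Along the path O7-H3 and O3-H3 change together, and at the transition state, O7-H3 and O3-H3 are about equally far along. In the same structure you read a C8-O2 bond order of 1.43 at the transition state. Where does all this place the structure between the two ends? The three forming and breaking bonds have made 22% of their change in bond order on average, and the transition state is early. The path runs in one stage.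

Which partner gives electrons? Partner B has given up 0.09 e of charge at the transition state, and partner A has taken up 0.09 e of charge at the transition state. The frontier orbitals speak to the same question: the gap from the HOMO of partner A to the LUMO of partner B at B3LYP-D3(BJ)/def2-SVP, 9.0 eV, is larger than the gap from the HOMO of partner B to the LUMO of partner A at B3LYP-D3(BJ)/def2-SVP, 3.4 eV.

Now to energies: energies are given in electronic energy at M06-2X/def2-TZVP//B3LYP-D3(BJ)/def2-SVP in the gas phase and a barrier is counted from the complex of the two partners, unless something else is named. What does it cost to bend the partners? The electronic distortion energy of partner A at B3LYP-D3(BJ)/def2-SVP in the gas phase, 14.4 kcal/mol, is larger than that of partner B, 9.4 kcal/mol. Once bent, they meet with an electronic interaction energy of -37.1 kcal/mol between the two distorted partners at the transition state at B3LYP-D3(BJ)/def2-SVP in the gas phase. How high is the climb, then? The calculation gives a 5.6 kcal/mol barrier at M06-2X/def2-TZVP//B3LYP-D3(BJ)/def2-SVP in the gas phase, in electronic energy, above the complex of the two partners. And where does the step end? The path closes at a reaction energy of -44.4 kcal/mol at M06-2X/def2-TZVP//B3LYP-D3(BJ)/def2-SVP in the gas phase, in electronic energy, between the minima at the two ends of the path.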